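Look at `[CH:9]#[N+:4][NH-:7].CC[C:3](C(=O)OC)=[CH2:1]>>CC[C@@:3]1(C(=O)OC)[NH:7][N:4]=[CH:9][CH2:1]1` and name the bonds to be made and broken: C9-C1 and N7-C3 have to form, C9-N4 drops to a double bond, and C1-C3 drops to a single bond. As drawn, from left to right, this step is a 1,3-dipolar cycloaddition of a nitrile imine to an alkene.

What is the first molecule? `[CH:9]#[N+:4][NH-:7]` is a chain of three heavy atoms, C9, N4 and N7, with a triple bond between C9 and N4. C9 is a carbon end with one hydrogen. N4 carries the formal positive charge and is joined to N7, and N7 carries one hydrogen and the formal negative charge.

And the second molecule? `[CH2:1]=[C:3](CC)C(=O)OC` has its carbon-carbon double bond between C1 and C3. C1 is a methylene end with two hydrogens. C3 bears two groups, an ethyl group and a methyl ester group. The carbon of the ester group is bonded directly to C3, so the C1-C3 double bond stands next to the carbon-oxygen double bond of the ester group.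

Which end of the alkene goes to which end of the chain? You can read it off the labels: C9 bonds to C1, the methylene end, and N7 bonds to C3, the carbon with the two groups.

What is new in `CC[C@:3]1(C(=O)OC)[CH2:1][CH:9]=[N:4][NH:7]1`? A five-membered ring, closed by the new bonds C9-C1 and N7-C3, and the two formal charges are gone. C3 is now a stereocentre: it bears the ethyl group, the ester group, N7 and C1.

Geometries from B3LYP-D3(BJ)/def2-SVP; on them electronic energies in the gas phase, barriers from the complex of the two partners. The two molecules first bind to a complex that lies 8.9 kcal/mol below them at B3LYP-D3(BJ)/def2-SVP; the saddle point lies above that complex and 0.1 kcal/mol below the separated molecules: hence the barriers here count from the complex. One caution: in a basis of this size each partner borrows the other's basis functions once the two are close, which lowers the complex and the transition state by a few kcal/mol against the separated molecules (basis-set superposition). Between B3LYP-D3(BJ)/def2-SVP and B3LYP-D3(BJ)/def2-TZVP this step's barrier moves by +0.3 kcal/mol: from 8.8 kcal/mol to 9.1 kcal/mol. That move has a median of +0.7 kcal/mol in its class (285 steps computed alike) and runs from +0.1 kcal/mol to +1.5 kcal/mol in eight of ten: this step lies inside that span. Add the class's median to a barrier at B3LYP-D3(BJ)/def2-SVP: in eight of ten or more of these steps the sum lay within 0.8 kcal/mol of the barrier at B3LYP-D3(BJ)/def2-TZVP; on a next step of the class allow for as much. On this step itself 8.8 kcal/mol with the median added gives 9.5 kcal/mol, 0.4 kcal/mol from the 9.1 kcal/mol at B3LYP-D3(BJ)/def2-TZVP: within that allowance; without the median added the miss is 0.3 kcal/mol; this step is one of the 285 steps counted.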